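`C=[C:1](C)[NH:8]/[CH:4]=[N:3]/C`

Four atoms make up the ring at the saddle point, C1, N8, C4 and N3, and the reaction as drawn is `C=[C:1](C)[NH:8]/[CH:4]=[N:3]/C>>[H]/[N:8]=[CH:4]/[N:3](C)[C:1](=C)C`. In this step, as in every member of its class, a carbon-nitrogen bond forms, a carbon-nitrogen bond breaks, a carbon-nitrogen single bond becomes a double bond and a carbon-nitrogen double bond becomes a single bond; the members are steps that start from one molecule, all from a public data set and recomputed here. Membership goes by the changing bonds and by which of them share an atom, not by what else the molecule bears; the largest member has 9 non-hydrogen atoms. The reactant is an open chain of seven non-hydrogen atoms: an amidine unit with an isopropenyl group on one nitrogen. C1 is the substituted alkene carbon of that isopropenyl group; it carries a methyl group, a double bond to a methylene end, and a single bond to N8. N8 carries one hydrogen and has single bonds to C1 and C4. C4 carries one hydrogen and is double-bonded to N3, and N3 carries a methyl group. Across that double bond the drawing has N8 and the methyl group of N3 trans to each other. Now the changes. N8-C1 breaks, and C1-N3 forms as the new bond at C1. N8-C4 rises to a double bond, and C4-N3 drops to a single bond. The product is an isomer of the reactant and also an open chain. What is new in it: N3 now bears the methyl group, the isopropenyl group and C4, all through single bonds, while N8 bears its hydrogen and a double bond to C4, with that hydrogen drawn trans to N3. Both barriers count from the minimum at the reactant end of the path, at B3LYP-D3(BJ)/def2-SVP, with geometries and harmonic frequencies of that level, as an ideal gas at 298.15 K and 1 atm; in this class one molecule passes through the saddle point. From electronic to Gibbs free energy a barrier adds three changes: zero-point energy, thermal enthalpy, and entropy times minus the temperature. For this step the calculation gives 63.3 kcal/mol in electronic energy and 61.0 kcal/mol in free energy: its correction is -2.3 kcal/mol. Among 76 steps of this class the correction runs from -3.2 kcal/mol to -0.7 kcal/mol in four cases of five, with -1.8 kcal/mol as its median; the step told here lies inside that range. A margin of 1.4 kcal/mol around the electronic barrier less 1.8 kcal/mol took in at least four in five of these steps: keep it for a further step. Checked on this step itself: 61.5 kcal/mol from the rule, 61.0 kcal/mol from the calculation, a distance of 0.5 kcal/mol, inside the margin.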